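A: The bonds that change in `COC[C@@H:5]1[CH:2]=[C:3](C)[O:7]1>>COC/[CH:5]=[CH:2]\[C:3](C)=[O:7]` are O7-C5, O7-C3, C2-C5 and C3-C2.

B: Which of them is made, and which is broken?

A: O7-C5 breaks. The list holds no bond that forms between atoms unlinked on the left. O7-C3 rises to a double bond, C2-C5 rises to a double bond, and C3-C2 drops to a single bond.

B: Walk me through the left side. What does the ring hold?

A: The ring has four atoms. They are C5, C2, C3 and O7, in that order around the ring. C2 and C3 share the double bond. C3 also bears a methyl group, and C5 bears a methoxymethyl group and a hydrogen.

B: And the right side?

A: O7-C5 is gone, so the ring is open. C3 now carries O7 as a ketone group and keeps its methyl group. C5 and C2 share the double bond, and the methoxymethyl group stays on C5.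

B: Does the methoxymethyl group appear among the bonds that change?

A: None of its bonds stands on the list, and the same goes for the methyl group.

B: What class of step is this, as drawn?

A: As drawn, from left to right, this step is a four-electron ring opening of a 2H-oxete.

B: Then here is what stays open. How high is the barrier? Where does the transition state lie? In how many stages does the path run? And where does the product end stand against the reactant end?

A: We need a convention for those answers. What follows is electronic energy at B3LYP-D3(BJ)/def2-SVP in the gas phase wherever nothing else is named, with each barrier counted from the minimum at the reactant end of the path. Bond orders are Wiberg bond orders in the IAO basis.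

B: Keep your eye on O7-C5, the one bond that breaks. What does the climb show at a point on the way up?

A: 24% into the stretch of the path in which the bonds change, the electronic energy at B3LYP-D3(BJ)/def2-SVP in the gas phase stands at 17.0 kcal/mol above the minimum at the reactant end of the path; O7-C5 is 1.78 Å long (bond order 0.77).

B: Now go to the top. Where is the transition state?

A: The transition state lies at 57% of the stretch of the path in which the bonds change. Judged by how far the bond changes have come, the transition state is central.

B: What does O7-C5 look like at that place?

A: 57% into the stretch of the path in which the bonds change, the electronic energy at B3LYP-D3(BJ)/def2-SVP in the gas phase stands at 27.6 kcal/mol above the minimum at the reactant end of the path; O7-C5 is 2.02 Å long (bond order 0.48).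

B: How high is the barrier, then?

A: The step has a barrier in electronic energy above the minimum at the reactant end of the path at B3LYP-D3(BJ)/def2-SVP in the gas phase that comes to 27.6 kcal/mol. Beside it stands a barrier in electronic energy above the minimum at the reactant end of the path at ωB97M-V/def2-TZVP//B3LYP-D3(BJ)/def2-SVP in the gas phase that comes to 31.1 kcal/mol.

B: And the number of stages?

A: The path runs in one stage.

B: Now the other side of the saddle point. What does O7-C5 show there, toward the close of the stretch?

A: 92% into the stretch of the path in which the bonds change, the electronic energy at B3LYP-D3(BJ)/def2-SVP in the gas phase stands at 15.1 kcal/mol above the minimum at the reactant end of the path; O7-C5 is 2.25 Å long (bond order 0.14). At 92% of that stretch the path is not yet at its end: the energy there lies 38.2 kcal/mol above the minimum at the product end of the path. The step has a reaction energy of -23.1 kcal/mol in electronic energy between the minima at the two ends of the path at B3LYP-D3(BJ)/def2-SVP in the gas phase.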